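`O=[C:4]1[CH2:2][C@H:6](c2ccncc2)[O:3]1>>O=[C:4]=[O:3].c1cc([CH:6]=[CH2:2])ccn1`

`C[C@@H:6]1[CH2:2][C:4](=O)[O:3]1>>C[CH:6]=[CH2:2].O=[C:4]=[O:3]`

Read from left to right, both reactions drawn here are of one class: each is a loss of carbon dioxide from a beta-lactone ([2+2] cycloreversion to an alkene).

One group separates these two starting materials: the 4-pyridyl member carries a 4-pyridyl ring where the methyl member carries a methyl group. Each starting material is a beta-lactone, a four-membered ring of three carbons and one oxygen, with a carbonyl on one of the carbons. In the labels, C4 is the carbonyl carbon, C2 is the ring methylene, C6 is the ring carbon bearing one hydrogen and the varied group, and O3 is the ring oxygen, bonded to both C6 and C4. The varied group is attached directly to C6, an atom that loses a bond to O3. In the 4-pyridyl member, the pyridine nitrogen stands outside the reacting atoms, opposite the ring carbon attached to C6. Two bonds break in each reaction: C2-C4 and C6-O3. C2-C6 rises to a double bond, and O3-C4 rises to a double bond. One product is carbon dioxide, made up of C4, O3 and the carbonyl oxygen. The other is an alkene built on C2 and C6, with the varied group still on C6: a vinylpyridine from the 4-pyridyl member, propene from the methyl member.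

Both members' barriers are counted from the reactant at its lowest located minimum; which barrier is the lower is said only for gaps over 1.0 kcal/mol; each structure is optimised at B3LYP-D3(BJ)/def2-SVP, and the harmonic frequencies are computed on it at the same level; the numbers compared are barriers at B3LYP-D3(BJ)/def2-SVP in the gas phase; the zero-point-corrected energy is the electronic energy plus the zero-point energy of the harmonic vibrations.

In electronic energy the barrier is 35.2 kcal/mol for the 4-pyridyl member and 37.1 kcal/mol for the methyl member; the 4-pyridyl member's is the lower by 1.9 kcal/mol.

The 4-pyridyl member's barrier stands at 32.6 kcal/mol and the methyl member's at 34.3 kcal/mol in the zero-point-corrected energy; between the two lies a gap of 1.7 kcal/mol, the 4-pyridyl member being the lower.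

The barriers move by -2.6 kcal/mol for the 4-pyridyl member and by -2.8 kcal/mol for the methyl member between electronic energy and the zero-point-corrected energy; the methyl member's barrier less the 4-pyridyl member's makes a gap of +1.9 kcal/mol before the change and of +1.7 kcal/mol after, a move of 0.2 kcal/mol.

Among 196 counted pairs that 106 reactions of the class form, barriers move by 2.5 kcal/mol in the median, gaps by 0.2 kcal/mol, each taken without its sign; in eight of ten pairs the gap moves by 0.3 kcal/mol at most; counted over the 151 pairs whose gap is called in electronic energy: the same order in the zero-point-corrected energy in 145, the other order in none, too close to call in 6; this pair is among those counted.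

For a further pair of this class, what the gap is in electronic energy serves as the estimate in the zero-point-corrected energy, and 0.3 kcal/mol is what eight of ten keep within; the barriers themselves move at least twice as far: 2.5 kcal/mol in the median against 0.2 kcal/mol; these numbers leave aside how near the harmonic treatment comes to the truth.

Here the gap moves by 0.2 kcal/mol and so lies within the 0.3 kcal/mol that eight of ten keep; the pair's order holds: the 4-pyridyl member has the lower barrier in electronic energy and in the zero-point-corrected energy.

How often such an estimate holds was counted on some computed cases of the class; for further cases it may hold less often.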